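I start with what is drawn. The reaction is `C[C:4]#[N+:2][CH2-:1].C[C:9](C)=[CH:5]C(F)(F)F>>C[C:4]1=[N:2][CH2:1][C:9](C)(C)[C@@H:5]1C(F)(F)F`. I read it group by group. The dipole `C[C:4]#[N+:2][CH2-:1]` has a methylene end, C1, on N2, and a methyl group on the nitrile carbon C4. The alkene `C[C:9](C)=[CH:5]C(F)(F)F` has two methyl groups on C9 and a trifluoromethyl group on C5. The second alkene is `C[C:9](C)=[CH:5]CC#N`: again two methyl groups on C9, and now a cyanomethyl group on C5. Two bonds must form, C4-C5 and C1-C9. C5 gains a bond, and the varied group stands directly on it. In one member a carbon with three fluorines touches C5. In the other a methylene stands between C5 and the cyano group. I note that and move on.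

Now I retell what a forecaster expected from the structures alone. The forecaster pictured a nucleophilic dipole that would react best with an alkene carrying an acceptor on C5. It reasoned that the trifluoromethyl group would withdraw strongly from that position. It reasoned that the cyano group would pull only weakly across the intervening methylene. The forecaster expected the trifluoromethyl alkene to react with the lower barrier. It also expected a definite size for the gap between the members.

The setting, unless another is named: electronic energy, ωB97M-V/def2-TZVP//B3LYP-D3(BJ)/def2-SVP, the gas phase, with a barrier measured from the separated molecules. The blind forecast that the trifluoromethyl member would have the lower barrier holds: the barrier in electronic energy above the separated molecules at ωB97M-V/def2-TZVP//B3LYP-D3(BJ)/def2-SVP in the gas phase for the cyanomethyl member, 7.1 kcal/mol, is higher than that for the trifluoromethyl member, 4.9 kcal/mol. On the size of the gap, the blind forecast of 2.5 kcal/mol for the gap by which the trifluoromethyl member would lie below the other, both barriers taken in electronic energy above the separated molecules at ωB97M-V/def2-TZVP//B3LYP-D3(BJ)/def2-SVP in the gas phase, came out 0.3 kcal/mol too large, which counts as a hit. With the one group on C5 exchanged, the barrier in electronic energy above the separated molecules at ωB97M-V/def2-TZVP//B3LYP-D3(BJ)/def2-SVP in the gas phase of the trifluoromethyl member lies 2.2 kcal/mol below that of the cyanomethyl member.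

Now I go to the transition states. For what comes now, charges are IAO charges and bond orders are Wiberg bond orders in the IAO basis, at B3LYP-D3(BJ)/def2-SVP. The group stands on C5. The bond to ask about next is C4-C5, and then C1-C9. I take the trifluoromethyl member: C1-C9 and C4-C5 are about equally far along at the transition state of the trifluoromethyl member. I take the cyanomethyl member: at the transition state of the cyanomethyl member, C1-C9 and C4-C5 are about equally far along. Setting the pair side by side, the two members are about the same in the share of its change in bond order that C4-C5 has made and the share of its change in bond order that C1-C9 has made, all at the transition state. How far along the path? The transition state is early in both members.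

Charges come next. C5 is the atom that bears the group. The charge on C5 at the transition state of the cyanomethyl member, -0.18 e, is more positive than that at the transition state of the trifluoromethyl member, -0.25 e. The other alkene carbon is C9, with its two methyl groups. The charge on C9 at the transition state of the cyanomethyl member, 0.00 e, is more negative than that at the transition state of the trifluoromethyl member, 0.03 e. On the dipole's two carbons I find -0.27 e on C1 at the transition state of the trifluoromethyl member and 0.08 e on C4. In the other member I find -0.25 e on C1 at the transition state of the cyanomethyl member and 0.06 e on C4.

Then the end of the step. The product `CC1=NCC(C)(C)[C@@H]1C(F)(F)F` is a five-membered ring with a carbon-nitrogen double bond. Where the step ends, the reaction energy in electronic energy between the separate, relaxed molecules of the two sides at ωB97M-V/def2-TZVP//B3LYP-D3(BJ)/def2-SVP in the gas phase for the cyanomethyl member, -77.3 kcal/mol, and that for the trifluoromethyl member, -77.4 kcal/mol, are about the same. One last look, at the level of the geometry: the barrier in electronic energy above the separated molecules at B3LYP-D3(BJ)/def2-SVP in the gas phase for the cyanomethyl member, 3.8 kcal/mol, is higher than that for the trifluoromethyl member, 0.8 kcal/mol.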